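What changes in this reaction when I swap the group on the triple bond?

Which quantity at the transition state goes along with the barrier from member to member? That is the sharper form of your question, and we can work towards it patiently, starting from the drawings and taking one quantity at a time. Here is the reaction for the 2-thienyl member, with labels on the reacting atoms: `O=c1o[cH:2][cH:5][cH:7][c:4]1Cl.c1csc([C:8]#[CH:1])c1>>O=C1O[C@@H:2]2[CH:5]=[CH:7][C@@:4]1(Cl)[C:8](c1cccs1)=[CH:1]2`.

All four members start from the same ring molecule, `O=c1o[cH:2][cH:5][cH:7][c:4]1Cl`. It has six ring atoms, among them one oxygen and a carbonyl carbon next to that oxygen. Walk round the ring with the labels. C4 carries the chlorine and is bonded to the carbonyl carbon. C2 carries a hydrogen and is bonded to the ring oxygen. C5 and C7 link C2 to C4. The other molecule brings the triple bond C8-C1, with a hydrogen on C1 and the varied group on C8.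

Two bonds form, C4-C8 and C2-C1, and no bond breaks as drawn. The new bonds span the ring from C4 to C2, and the ring oxygen and the carbonyl carbon end up as a bridge between those two atoms, as you can see in the product `O=C1O[C@@H:2]2[CH:5]=[CH:7][C@@:4]1(Cl)[C:8](c1cccs1)=[CH:1]2`. C8-C1 is a triple bond as drawn in the starting molecule and a double bond in the product, and C7-C5 gains double-bond character.

Now, what differs between the members? The change sits directly on C8, one of the reacting atoms, while C1 keeps its hydrogen throughout. Three of the groups are rings joined to C8 through a ring carbon. The 2-thienyl group in `[CH:1]#[C:8]c1cccs1` is a five-membered ring with a sulfur atom beside the joining carbon. The 2-furyl group in `[CH:1]#[C:8]c1ccco1` has the same ring size, with an oxygen atom in that place. The 4-nitrophenyl group in `[CH:1]#[C:8]c1ccc([N+](=O)[O-])cc1` is a six-membered ring with a nitro group on the carbon opposite the joining carbon. The fourth molecule, `[CH:1]#[C:8]C(C)(C)C`, has the tert-butyl group: the carbon on C8 carries three methyl groups and belongs to no ring. That gives two sets as drawn, three members with a ring on C8 and one with a saturated carbon there. Keep those two sets in mind as we go on.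

How high is the climb in each member? Barriers are counted from the separated molecules; unless something else is named they are given in electronic energy, in the gas phase, at ωB97M-V/def2-TZVP//B3LYP-D3(BJ)/def2-SVP. Across the series the climb runs in rising order of the barrier in electronic energy above the separated molecules at ωB97M-V/def2-TZVP//B3LYP-D3(BJ)/def2-SVP in the gas phase: the 4-nitrophenyl member, 20.6 kcal/mol, and the 2-thienyl member, 20.8 kcal/mol, and the 2-furyl member, 21.4 kcal/mol, about the same; the tert-butyl member, 24.4 kcal/mol. The members span a range of 3.8 kcal/mol between the lowest and the highest value of the barrier in electronic energy above the separated molecules at ωB97M-V/def2-TZVP//B3LYP-D3(BJ)/def2-SVP in the gas phase in the series.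

With those heights in front of us, we can test the other quantities one by one, and I will leave each comparison to your own eye. Start with the two ends of the reaction. Does the reaction energy go along with the barrier? Set beside the barriers, the reaction energies stand in rising order of the reaction energy in electronic energy between the separate, relaxed molecules of the two sides at ωB97M-V/def2-TZVP//B3LYP-D3(BJ)/def2-SVP in the gas phase: the 2-furyl member, -38.1 kcal/mol; the 4-nitrophenyl member, -36.6 kcal/mol, and the 2-thienyl member, -36.5 kcal/mol, about the same; the tert-butyl member, -35.0 kcal/mol.

Next we look at the saddle point itself. How far along the path does it stand? Charges are IAO charges and bond orders are Wiberg bond orders in the IAO basis, at B3LYP-D3(BJ)/def2-SVP. In the calculation, the transition state is early in all four members.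

Which of the two new bonds has come further? C2-C1 is further along than C4-C8 at the transition state of the 2-thienyl member, and at the transition state of the tert-butyl member, C4-C8 is less advanced than C2-C1. Likewise, at the transition state of the 4-nitrophenyl member, C2-C1 is further along than C4-C8, and at the transition state of the 2-furyl member, C4-C8 is less advanced than C2-C1.

Take the bond at the hydrogen-bearing carbon and compare one member from each set: C2-C1 has made 47% of its change in bond order at the transition state of the tert-butyl member, and C2-C1 has made 49% of its change in bond order at the transition state of the 2-thienyl member.

What about the bond at the carbon that carries the group? In rising order of the share of its change in bond order that C4-C8 has made at the transition state: the 2-thienyl member, 13%, and the 2-furyl member, 14%, and the 4-nitrophenyl member, 15%, about the same; the tert-butyl member, 21%. And the distance between those same two atoms? In rising order of the length of C4-C8 at the transition state: the tert-butyl member, 2.71 Å; the 4-nitrophenyl member, 2.78 Å, and the 2-furyl member, 2.79 Å, about the same; the 2-thienyl member, 2.83 Å.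

Last, the charges. C1 is the end carbon of the triple bond, one atom away from the varied group. In rising order of the charge on C1 at the transition state: the tert-butyl member, -0.23 e; the 2-thienyl member, -0.20 e, and the 4-nitrophenyl member, -0.20 e, and the 2-furyl member, -0.19 e, about the same. On the carbon that carries the group itself, the calculation has a charge of 0.01 e on C8 at the transition state of the tert-butyl member, beside a charge of 0.00 e on C8 at the transition state of the 2-furyl member.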